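You asked what this step does, and what it costs, and the answer begins with the drawing: `[Pd+:4]<-1<-2(<-[P:1](C)(CCC[P:3]2(C)C)C)(<-[CH2:6]=[CH2:5]1)[c:2]1cc(C#N)cc(c1)-c1ccc2c(nc(cc2)C)c1>>[Pd+:4]<-1<-2(<-[P:3](C)(C)CCC[P:1]2(C)C)[CH2:6][CH2:5][c:2]12cc(cc(C#N)c2)-c1ccc2c(c1)nc(C)cc2`. Begin at the methyl group on the quinoline, on the ring carbon bonded to the ring nitrogen. Cross the quinoline to the carbon that carries the single bond to a benzene ring. That benzene ring also bears the nitrile, and between each of these two groups and C2 lies one ring carbon with its hydrogen. C2 itself bonds Pd4, and with that we have reached the metal. In the starting complex Pd4 holds bis(dimethylphosphino)propane. Its phosphorus atoms are P1 and P3, and both bond Pd4. The ethene, with carbons C5 and C6, holds Pd4 side-on. The drawing shows an insertion of an alkene into a bond between cationic palladium and an aryl carbon. Now read the structure after the sign in the same way. A chain runs from Pd4 through C6 and C5 to C2, and the quinoline and nitrile stay on their ring carbons. The neural network potential OrbMol v2 supplied both geometries and energies.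

Which atoms move? In the drawing C2-C5 forms while Pd4-C5 breaks, Pd4-C2 loosens, Pd4-C6 turns from dative to single and C5-C6 drops from a double to a single bond. Does the ethene have to turn before it meets C2? The alkene starts in the plane of the other ligands, so no turn from an upright form is in the barrier. Which groups stand opposite each other on the metal? At the start C2 stands across Pd4 from P1, at the end C6 from P3, and no rearranged form was calculated. Does C2 give up its place on the metal once the chain is built? At the end C2 still fills a site on Pd4, and the drawing gives this looser hold as an arrow.

Now take the shape at the three points, beginning with the carbons. C2-C5 runs from 2.65 Å through 2.03 Å at the saddle to 1.52 Å. C6-C5 runs from 1.35 Å through 1.42 Å at the saddle to 1.52 Å. Then turn to the contacts on the metal. Pd4-C2 goes from 2.06 Å at the start to 2.15 Å in the transition state. The angle C2-Pd4-C6 goes from 106° at the start to 91° in the transition structure. Pd4-C5 is 2.36 Å at the start, 2.32 Å in the transition structure and 2.71 Å at the end. Pd4-C6 is 2.12 Å in the transition state and 2.07 Å at the end. The phosphorus atoms come last. Pd4-P1 stands at 2.29 Å at the saddle point, against 2.37 Å at the start and 2.23 Å at the end. At the start Pd4-P3 is 2.28 Å, at the saddle point 2.32 Å, at the end 2.38 Å.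

That leaves the energies. OrbMol v2 approximates ωB97M-V/def2-TZVPD, and a small network trained at that level on similar steps corrected its electronic energies. What charge does the whole carry? The complex bears a single positive charge, and no counterion was included. Numbers mean gas-phase electronic energy, counted from the first minimum. The step crosses an 8.7 kcal/mol barrier. A single initial conformer underlies the barrier. The end lies 17.5 kcal/mol below the start. That leaves the end facing a barrier of 26.2 kcal/mol for the way back.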